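`N#CC[N:6]=[N+:1]=[N-:8].CO[C:7]#[CH:4]`

I start with the ring. Five atoms carry the change: N6, N1 and N8 from the azide, C7 and C4 from the alkyne. I write the whole thing out with its labels: `N#CC[N:6]=[N+:1]=[N-:8].CO[C:7]#[CH:4]>>CO[c:7]1[n:6](CC#N)[n:1][n:8][cH:4]1`.

Now the two molecules. The azide is `N#CC[N:6]=[N+:1]=[N-:8]`. N6 bears the cyanomethyl group. N1 is the middle nitrogen and is drawn with a positive formal charge. N8 is the terminal nitrogen and is drawn with a negative one. The alkyne is `CO[C:7]#[CH:4]`. C7 bears the methoxy group. C4 bears the hydrogen.

Next I read off what must happen. N6-C7 forms. N8-C4 forms. That closes the ring, and the product is `COc1cnnn1CC#N`, a ring of five atoms as drawn, with the methoxy carbon next to the nitrogen that holds the cyanomethyl group. Two bonds form, and nothing breaks outright.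

I set down my questions. Where on the path does the transition state lie? How far has each of the two new bonds come there? Does the path have an intermediate stop or does it run through in one go? How high is the barrier?

I need conventions before any number. On bonding, bond orders are Wiberg bond orders in the IAO basis. On energies, what follows is electronic energy at B3LYP-D3(BJ)/def2-SVP in the gas phase wherever nothing else is named, with each barrier counted from the complex of the two partners.

I take the shape of the path to begin with. In the calculation, the path has a single stage. That leaves one saddle point to find. I go looking for it, and the transition state lies at 27% of the stretch of the path in which the bonds change. By the computed bond orders, judged by how far the bond changes have come, the transition state is early.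

Now I stand at the top and look at the two gaps across the ring, nitrogen to carbon on each side. At that place, 27% into the stretch of the path in which the bonds change, the electronic energy at B3LYP-D3(BJ)/def2-SVP in the gas phase stands at 17.8 kcal/mol above the complex of the two partners; N6-C7 is 2.14 Å long (bond order 0.26), N8-C4 is 2.30 Å long (0.26). What does that say about the pair? The computed answer is that N6-C7 and N8-C4 are about equally far along at the transition state.

The height is the next item. The path's own top gives a barrier of 17.8 kcal/mol in electronic energy above the complex of the two partners at B3LYP-D3(BJ)/def2-SVP in the gas phase. A single-point energy on the same geometry gives a barrier of 21.4 kcal/mol in electronic energy above the complex of the two partners at ωB97M-V/def2-TZVP//B3LYP-D3(BJ)/def2-SVP in the gas phase.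

I move on past the saddle point, toward the product side. I want the place where each new bond is midway through its change. For one side, N6-C7 reaches half of its change at 51% of the stretch of the path in which the bonds change. For the other, N8-C4 reaches half of its change at 54% of that stretch.

One more stop. I pick a point beyond both of those marks and look again at the same two distances and at the energy against the starting complex. There, 76% into the stretch of the path in which the bonds change, the electronic energy at B3LYP-D3(BJ)/def2-SVP in the gas phase stands at 29.2 kcal/mol below the complex of the two partners; N6-C7 is 1.61 Å long (bond order 0.92), N8-C4 is 1.73 Å long (0.95).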